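What the forecaster could see was the drawing alone: the structures, the bonds that change, the level and the medium. What it could not see was any number from the calculation. The step as drawn is `COC(=O)[C:9]1=[CH:2][C@H:7]2C[C@@H](C(F)(F)F)[C@@H:3]1[O:4][C:1]2=O>>COC(=O)[C:9]1=[CH:3][C@H](C(F)(F)F)C[CH:7]=[CH:2]1.O=[C:1]=[O:4]`.

As drawn, from left to right, this step is a retro-Diels-Alder loss of carbon dioxide from the bicyclic adduct of a 2-pyrone and an alkene.

Which bonds have to change? The six-membered carbocycle carries the ester group on C9, and C9 is double-bonded to C2. The trifluoromethyl group stands on the ring carbon next to C3. A bridge of C1 and O4 spans the ring from C7 to C3, and C1 also bears a carbonyl oxygen. Two bonds break, C7-C1 and C3-O4, and the bridge leaves as carbon dioxide. C2-C9 drops to a single bond, while C7-C2 and C9-C3 each rise to a double bond. O4-C1 rises to a double bond in the departing molecule.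

What should the step cost? The forecaster reasoned that carbon dioxide would be an exceptionally stable fragment to lose. It thought that a conjugated diene bearing the ester group would favour the products as well. It guessed a single figure for the barrier from these considerations.

Where on the path should the transition state stand? The forecaster reasoned that a large driving force would keep it from being late. It concluded that the transition state would be central.

How should the two breaking bonds look there? The forecaster expected them to be stretched unequally. It pictured both bonds as stretched past their normal lengths and still unsevered. It guessed one length for C7-C1 and another for C3-O4.

What does the saddle point look like in the calculation? The optimised structure has a single imaginary frequency of 546i cm-1. C7-C1 makes up 69% of the stretching of the two breaking bonds in the imaginary mode, and C3-O4 makes up 31% of the stretching of the two breaking bonds in the imaginary mode.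

How long is the carbon-carbon bond at that point? The calculation has a C7-C1 distance of 1.53 Å at the reactant end of the path and a C7-C1 distance of 1.83 Å at the transition state. The forecast of 2.20 Å for C7-C1 is 0.37 Å longer than the calculated value.

And the carbon-oxygen bond? The optimised geometry gives a C3-O4 distance of 1.45 Å at the reactant end of the path and a C3-O4 distance of 2.13 Å at the transition state. The forecast of 2.02 Å for C3-O4 is 0.11 Å shorter than the calculated value and counts as a hit.

Charges are IAO charges and bond orders are Wiberg bond orders in the IAO basis, at B3LYP-D3(BJ)/def2-SVP. How far has each breaking bond come by that measure? The two bonds show a C7-C1 bond order of 0.55 at the transition state and a C3-O4 bond order of 0.29. C7-C1 stands at 41% of its change in bond order, and C3-O4 stands at 68% of its change in bond order. The two breaking bonds have made 55% of their change in bond order on average. The blind forecast that the transition state would be central holds: this is a central transition state.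

In what sequence do the two bonds go? Along the path the bonds change in one stage, and along the path C7-C1 lags behind C3-O4. The step has a synchronicity of 0.75 at the transition state.

What are the remaining bonds doing at that point? Around the ring the calculation places a C7-C2 bond order of 1.31 at the transition state, a C9-C3 bond order of 1.40 and a C2-C9 bond order of 1.36. The departing fragment has an O4-C1 bond order of 1.51.

Does charge move on the atoms of the breaking carbon-oxygen bond? O4 carries -0.34 e on O4 at the reactant end of the path and -0.43 e on O4 at the transition state. C3 carries 0.08 e on C3 at the reactant end of the path and 0.06 e on C3 at the transition state.

What remains is the energy. Unless something else is named, an energy here is an electronic energy at ωB97M-V/def2-TZVP on geometries from B3LYP-D3(BJ)/def2-SVP in the gas phase, and a barrier is counted from the reactant at its lowest located minimum. The step ends with a -2.7 kcal/mol reaction energy in electronic energy between the separate, relaxed molecules of the two sides at ωB97M-V/def2-TZVP//B3LYP-D3(BJ)/def2-SVP in the gas phase. In electronic energy at this level, the driving force is smaller than the forecaster expected.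

How high is the climb? The climb comes out as a barrier of 39.4 kcal/mol in electronic energy above the reactant at its lowest located minimum at ωB97M-V/def2-TZVP//B3LYP-D3(BJ)/def2-SVP in the gas phase. The blind forecast of 33.0 kcal/mol for the barrier in electronic energy above the reactant at its lowest located minimum at ωB97M-V/def2-TZVP//B3LYP-D3(BJ)/def2-SVP in the gas phase lies 6.4 kcal/mol under the calculated value.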